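Student: How high is the barrier for splitting dihydrogen out of the hydroxymethyl group of `OC[C@H]1C[C@H]1O`, and what does the transition state look like?

Tutor: Let me start with what a forecaster thought on seeing only the structures. The forecaster pictured the hydroxyl hydrogen and one hydrogen of the neighbouring carbon leaving in a single four-centre event. It reasoned that the three-membered ring and its own hydroxyl group would only look on. The forecaster thought that the ring might feed some electron density into the growing carbonyl group, and that this should ease the step a little against a plain primary alcohol. It argued that such an elimination should be very costly, since two sigma bonds would have to give way while the new bond between the hydrogens would be only partly made. The forecaster also assumed that the four reacting atoms would overlap poorly. From these thoughts it guessed its barrier. On geometry, the forecaster judged that the products would lie above the reactant in energy, and that this should push the saddle point toward the product side. The new bond between the two hydrogens should then be near its final length, though still stretched. The bond from oxygen to hydrogen was expected to be clearly extended beyond its length in the alcohol. The forecaster concluded that the transition state would be late.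

Now read the structures for yourself before any number comes in. The labelled reaction is `O[C@@H]1C[C@@H]1[CH2:8][OH:9]>>[H][H].O[C@@H]1C[C@@H]1[CH:8]=[O:9]`. H9 sits on O9, and H8 sits on C8, the carbon that hangs on the cyclopropane. C8-H8 breaks and O9-H9 breaks, while H9-H8 forms as the new bond of the hydrogen molecule `[H][H]`. O9-C8 rises to a double bond, and what remains is the aldehyde `[O:9]=[CH:8][C@H]1C[C@H]1O`. At the saddle point the reacting atoms H9, H8, C8 and O9 form a ring of four atoms, and the path has a single stage.

The natural thing to ask next is how close the two hydrogens have come. In the optimised saddle point one finds H9-H8 measuring 1.00 Å at the transition state, and the free molecule has H9-H8 measuring 0.76 Å at the product end of the path. The blind forecast of 0.98 Å for H9-H8 at the transition state came out 0.02 Å too short, which counts as a hit.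

Then the hydroxyl bond. It starts with O9-H9 measuring 0.97 Å at the reactant end of the path, and the saddle point has O9-H9 measuring 1.41 Å at the transition state. For this distance, the forecast of 1.28 Å for O9-H9 came out 0.13 Å too short, which counts as a hit.

The third bond of the ring goes from C8-H8 measuring 1.11 Å at the reactant end of the path to C8-H8 measuring 1.46 Å at the transition state.

Lengths tell where the atoms are; how much bonding is left is a separate question. A word on the convention: charges are IAO charges and bond orders are Wiberg bond orders in the IAO basis, at B3LYP-D3(BJ)/def2-SVP. By that count, O9-H9 has covered 80% of the way to its product bond order at the transition state, and C8-H8 has covered 60% of the way to its product bond order. For the new bond, H9-H8 has covered 26% of the way to its product bond order. The carbonyl bond shows an O9-C8 bond order of 1.17. Averaged over the ring, the three forming and breaking bonds have made 55% of their change in bond order on average. As to where on the path the saddle point lies, the blind forecast that the transition state would be late does not hold: the transition state is central.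

The charges are worth a glance as well. The hydrogen on carbon is H8 with a charge of 0.10 e at the reactant end of the path and H8 with a charge of -0.04 e at the transition state. Its partner on oxygen is H9 with a charge of 0.34 e at the reactant end of the path and H9 with a charge of 0.37 e at the transition state.

That leaves your question about the height. For the energies, the level is ωB97M-V/def2-TZVP//B3LYP-D3(BJ)/def2-SVP in the gas phase and the energies are given in electronic energy, unless something else is named; a barrier is counted from the minimum at the reactant end of the path. The two ends of the path are separated by a reaction energy of 23.7 kcal/mol in electronic energy between the minima at the two ends of the path at ωB97M-V/def2-TZVP//B3LYP-D3(BJ)/def2-SVP in the gas phase. The climb to the four-membered saddle point comes out as a 94.8 kcal/mol barrier in electronic energy above the minimum at the reactant end of the path at ωB97M-V/def2-TZVP//B3LYP-D3(BJ)/def2-SVP in the gas phase. The blind forecast of 86.0 kcal/mol for the barrier in electronic energy above the minimum at the reactant end of the path at ωB97M-V/def2-TZVP//B3LYP-D3(BJ)/def2-SVP in the gas phase came out 8.8 kcal/mol too low.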